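`C1CC1[C:1]#[N+:9][CH2-:2].CCN(C)[C:6]#[N:5]`

Two bonds have to be made in this step, C1-C6 and C2-N5, and none is drawn as breaking. The reaction as drawn is `C1CC1[C:1]#[N+:9][CH2-:2].CCN(C)[C:6]#[N:5]>>CCN(C)[C:6]1=[N:5][CH2:2][N:9]=[C:1]1C1CC1`. The step drawn here, read from left to right, is a 1,3-dipolar cycloaddition of a nitrile ylide to a cyano group.

The nitrile ylide, `[CH2-:2][N+:9]#[C:1]C1CC1`, is a chain of three atoms: C1, which carries the cyclopropyl group, is triply bonded to N9, the nitrogen with the formal positive charge, and N9 is joined to C2, the methylene end with the formal negative charge. The other molecule, `CCN(C)[C:6]#[N:5]`, holds its reacting atoms in the cyano group, with C6 triply bonded to N5, and C6 carries a nitrogen that bears one ethyl and one methyl group. The two ends of the chain face the two atoms of the cyano group: C1 goes to C6, and C2 goes to N5. In the drawn product, no formal charge remains. C6-N5 stands there as a double bond, C1 is doubly bonded to N9, and C2 is a methylene group between N5 and N9. The new ring of the product has five members. Read in order, its atoms run C1, C6, N5, C2, N9. C6 keeps its amino nitrogen and C1 its cyclopropyl group, both now on the ring.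

To follow the path, two conventions are needed. Throughout, unless something else is named, an energy here is an electronic energy at B3LYP-D3(BJ)/def2-SVP in the gas phase and a barrier is counted from the complex of the two partners. The charges are IAO charges and the bond orders are of Wiberg's kind, in the IAO basis.

Where does the transition state lie on this path? 33% of the stretch of the path in which the bonds change lies before the transition state. How far have the two forming bonds changed in bond order there? The two forming bonds have made 22% of their change in bond order at the transition state, on average: by that measure (under 40% early, over 60% late) it is early; where it lies on the way, in per cent of the stretch, is another measure. How high is that transition state? The climb to it comes out as a 14.4 kcal/mol barrier above the complex of the two partners, in electronic energy at B3LYP-D3(BJ)/def2-SVP in the gas phase. Beside this stands a 14.1 kcal/mol barrier above the complex of the two partners, in electronic energy at ωB97M-V/def2-TZVP//B3LYP-D3(BJ)/def2-SVP in the gas phase. The path has a single stage.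

The atoms to look at now are C1 with C6 and C2 with N5, the pairs that the two new bonds join. 50% of the way along the stretch of the path in which the bonds change, the electronic energy at B3LYP-D3(BJ)/def2-SVP in the gas phase lies 9.3 kcal/mol above the complex of the two partners; C1-C6 measures 2.23 Å (bond order 0.43), C2-N5 measures 2.02 Å (0.50). The same pairs, C1 with C6 and C2 with N5, are the ones to read again. 99% of the way along that stretch, the energy lies at -44.3 kcal/mol; C1-C6 measures 1.68 Å (bond order 0.91), C2-N5 measures 1.44 Å (1.02).

At 99% of that stretch the path is not yet at its end: the energy there lies 14.8 kcal/mol above the minimum at the product end of the path. For the step as a whole, the calculation gives a reaction energy of -59.1 kcal/mol between the minima at the two ends of the path, in electronic energy at B3LYP-D3(BJ)/def2-SVP in the gas phase.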